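`CC[N+:5](=[CH2:6])[O-:4].O=C1OC[CH:1]=[CH:7]1`

Five atoms make up the ring in which the bonds change: C6, N5 and O4 of the nitrone `C=[N+]([O-])CC`, and C7 and C1 of the lactone `O=C1C=CCO1`. The whole step of the ethyl member is `CC[N+:5](=[CH2:6])[O-:4].O=C1OC[CH:1]=[CH:7]1>>CC[N:5]1[CH2:6][C@@H:7]2C(=O)OC[C@@H:1]2[O:4]1`. Two bonds form, C6-C7 and O4-C1, while C6-N5 drops to a single bond and C7-C1 drops to a single bond. The transition state is endo in both members.

What differs between the two reactions? One group, the one on N5: ethyl in the first member, cyclopropyl in the second, whose nitrone is `[CH2:6]=[N+:5]([O-:4])C1CC1`. The lactone is the same in both. N5 is itself a ring atom, yet it takes on no new partner. The new bonds start at its two neighbours, C6 and O4, and the group stands next to each of them.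

What does this one change do to the barrier? As for the energies, barriers are counted from the separated molecules; unless something else is named they are given in electronic energy, in the gas phase, at ωB97M-V/def2-TZVP//B3LYP-D3(BJ)/def2-SVP. Going from the ethyl member to the cyclopropyl member raises the barrier in electronic energy above the separated molecules at ωB97M-V/def2-TZVP//B3LYP-D3(BJ)/def2-SVP in the gas phase by 1.8 kcal/mol, from 8.9 kcal/mol to 10.7 kcal/mol.

What do the two transition states look like, bond by bond? For the terms used from here on, the bond orders are of Wiberg's kind, in the IAO basis and the charges are IAO charges, at B3LYP-D3(BJ)/def2-SVP.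

Start at the carbon neighbour of N5. How long is the forming C6-C7 bond in each member? The calculation finds a C6-C7 distance of 2.14 Å at the transition state of the ethyl member, and the cyclopropyl member has a C6-C7 distance of 2.17 Å at the transition state of the cyclopropyl member.

Now the oxygen neighbour of N5: what of O4-C1, and of the charges on the four atoms that enter the new bonds? The two members are about the same in the O4-C1 distance, the charge on C6, the charge on O4, the charge on C7 and the charge on C1, all at the transition state.

How evenly have the two new bonds come along? On this point, at the transition state of the ethyl member, O4-C1 and C6-C7 are about equally far along.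

Where on the way from the separate molecules to the product does the saddle point lie? The transition state is central in both members.

Where does the step end? Each member closes to a product in which a new five-membered ring shares C7 and C1 with the lactone: `CCN1C[C@@H]2C(=O)OC[C@@H]2O1` for ethyl and `O=C1OC[C@@H]2ON(C3CC3)C[C@H]12` for cyclopropyl. The reaction energy in electronic energy between the separate, relaxed molecules of the two sides at ωB97M-V/def2-TZVP//B3LYP-D3(BJ)/def2-SVP in the gas phase for the ethyl member, -34.7 kcal/mol, and that for the cyclopropyl member, -34.9 kcal/mol, are about the same.

One question remains: how does the pair look at the level that gave the geometries? The barrier in electronic energy above the separated molecules at B3LYP-D3(BJ)/def2-SVP in the gas phase for the ethyl member, 3.6 kcal/mol, is lower than that for the cyclopropyl member, 5.8 kcal/mol.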